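For the step `C[C@:7]12[C@@H]([N+](=O)[O-])[C@H](C3CC3)[C@H:8]([N:6]=[N:5]1)[N:9]=[N:1]2>>C[C:7]1=[N:5][N:6]=[CH:8][C@@H](C2CC2)[C@@H]1[N+](=O)[O-].[N:9]#[N:1]`, how high is the barrier, how long are the two breaking bonds at the transition state, and where along the path does that transition state lie?

On seeing the structures the forecaster thought of dinitrogen: the bridge of N1 and N9 should leave as that very stable small molecule. The forecaster reasoned that this loss should be strongly downhill and that the new ring should gain conjugation. As drawn, from left to right, this step is a retro-Diels-Alder loss of dinitrogen from the bicyclic adduct of an azine and an alkene.

Reading the drawing comes next. C7 and C8 are the bridgeheads of the bicycle, and three bridges join them: N1 with N9, N5 with N6, and a pair of carbons. C7 carries a methyl group and is bonded to the carbon with the nitro group. C8 carries a hydrogen and is bonded to the carbon with the cyclopropyl group. The bonds that break are C7-N1 and N9-C8. As drawn, C7-N5 and C8-N6 rise to double bonds, N6-N5 drops to a single bond, and N1-N9 rises to a triple bond. The organic product is a six-membered ring.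

From that large driving force the forecaster concluded that the transition state should be early. It expected the breaking bonds to be stretched only moderately beyond their bonding distance. The forecaster judged C7 to be the better stabilized centre for developing radical or cationic character because of its methyl group and, mistakenly, its place next to the carbon with the nitro group, a group that in fact destabilizes a cation at C7 and cannot conjugate with a radical there. It expected C7-N1 to be longer at the transition state than N9-C8, with C8 carrying only hydrogen. The forecaster thought the nitro group should weaken neighbouring bonds slightly and should not raise the barrier. The forecaster assumed that loss of dinitrogen from azo bicycles should need less heat than a simple carbon-carbon fragmentation. The forecaster concluded with one figure for the barrier and one length for each breaking bond.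

Now the calculation. Unless the sentence names something else, read every energy as electronic energy at ωB97M-V/def2-TZVP on geometries from B3LYP-D3(BJ)/def2-SVP in the gas phase and every barrier as measured from the reactant at its lowest located minimum. Between the two sides of the equation stands a reaction energy of -37.4 kcal/mol at ωB97M-V/def2-TZVP//B3LYP-D3(BJ)/def2-SVP in the gas phase, in electronic energy, between the separate, relaxed molecules of the two sides. The saddle point of the step has a single imaginary frequency of 518i cm-1. Along the path the bonds change in one stage. The climb to that saddle point comes out as an 11.9 kcal/mol barrier at ωB97M-V/def2-TZVP//B3LYP-D3(BJ)/def2-SVP in the gas phase, in electronic energy, above the reactant at its lowest located minimum. The blind forecast of 29.0 kcal/mol for the barrier in electronic energy above the reactant at its lowest located minimum at ωB97M-V/def2-TZVP//B3LYP-D3(BJ)/def2-SVP in the gas phase lies 17.1 kcal/mol over the calculated value.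

Next, the geometry. The breaking bond at C7 starts from a C7-N1 distance of 1.49 Å at the reactant end of the path and reaches a C7-N1 distance of 1.84 Å at the transition state. The forecast of 2.20 Å for C7-N1 is 0.36 Å longer than the calculated value. The breaking bond at C8 runs from an N9-C8 distance of 1.47 Å at the reactant end of the path to an N9-C8 distance of 1.77 Å at the transition state. The forecast of 2.02 Å for N9-C8 is 0.25 Å longer than the calculated value.

For the remaining questions, by bond order is meant the Wiberg bond order in the IAO basis, by charge the IAO charge, at B3LYP-D3(BJ)/def2-SVP. The breaking pair shows C7-N1 with a bond order of 0.54 at the transition state and N9-C8 with a bond order of 0.60. Around the ring the structure has C7-N5 with a bond order of 1.26, C8-N6 with a bond order of 1.26 and N6-N5 with a bond order of 1.55. The departing nitrogen pair has N1-N9 with a bond order of 2.34. Across the saddle point the motion is shared: C7-N1 makes up 50% of the stretching of the two breaking bonds in the imaginary mode, and N9-C8 makes up 50% of the stretching of the two breaking bonds in the imaginary mode. At the transition state, C7-N1 and N9-C8 are about equally far along.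

Where the transition state lies on the path is the remaining question. C7-N1 has made 43% of its change in bond order at the transition state, and N9-C8 has made 39% of its change in bond order. On average the two breaking bonds stand at 41% of their change in bond order, and the calculation assigns the step a synchronicity of 0.94 at the transition state. The blind forecast that the transition state would be early does not hold: the transition state is central.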